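Start with the groups around the atoms that react. In the dipole of the methyl member, `Cc1cccc([C:6]#[N+:5][S-:9])c1`, the carbon C6 carries the aryl ring, N5 stands next to it with a formal plus charge, and S9 is bonded to N5 and bears a formal minus charge. On the partner, `[CH2:2]=[CH:3]OC`, C3 carries the methoxy group and C2 is the bare methylene end. The whole step is drawn as `Cc1cccc([C:6]#[N+:5][S-:9])c1.CO[CH:3]=[CH2:2]>>CO[C@@H:3]1[S:9][N:5]=[C:6](c2cccc(C)c2)[CH2:2]1`.

Two new bonds form, C6-C2 and S9-C3. C2-C3 drops to a single bond, and C6-N5 goes from the triple bond as drawn to a double bond. The product is a five-membered ring of one sulfur, one nitrogen and three carbons. All four members share this chemistry.

What changes is one group on the aryl ring, meta to the ring carbon that holds C6. None of the reacting atoms is bonded to it. The methyl member has a methyl group in that place. The methoxycarbonyl member, `COC(=O)c1cccc(C#[N+][S-])c1`, has the ester group there, the acetyl member, `CC(=O)c1cccc(C#[N+][S-])c1`, the acetyl group, and the ethyl member, `CCc1cccc(C#[N+][S-])c1`, an ethyl group. As drawn, the series sorts into two pairs: methyl and ethyl put a plain alkyl group on the ring, while methoxycarbonyl and acetyl put a carbonyl carbon directly on it.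

The forecaster reasoned that the methoxy group would push density onto C2, the atom that attacks C6. It thought that a withdrawing group on the aryl ring would make the dipole a better acceptor. The forecaster judged the acetyl group to be somewhat more withdrawing than the ester group. The forecaster expected that the acetyl member would have the lowest barrier, with the methoxycarbonyl member next. It thought that methyl and ethyl would act as weak donors and would leave both alkyl members above the two carbonyl members. The forecaster reasoned that ethyl would release slightly more density than methyl and that the methyl member should sit just below the ethyl member.

Now the energies, and a word on how they are counted: unless something else is named, an energy here is an electronic energy at ωB97M-V/def2-TZVP on geometries from B3LYP-D3(BJ)/def2-SVP in the gas phase, and a barrier is counted from the separated molecules. As to the sequence of the four climbs, the blind forecast that the barriers would rise in the order the acetyl member, the methoxycarbonyl member, the methyl member and the ethyl member stays open: the calculation does not settle it: in rising order of the barrier in electronic energy above the separated molecules at ωB97M-V/def2-TZVP//B3LYP-D3(BJ)/def2-SVP in the gas phase: the acetyl member, 8.7 kcal/mol, and the methoxycarbonyl member, 8.7 kcal/mol, and the methyl member, 9.4 kcal/mol, and the ethyl member, 9.5 kcal/mol, about the same. The spread across the series comes to a range of 0.8 kcal/mol between the lowest and the highest value of the barrier in electronic energy above the separated molecules at ωB97M-V/def2-TZVP//B3LYP-D3(BJ)/def2-SVP in the gas phase in the series.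

Which other quantity changes from member to member? Take the reaction energy. In rising order of the reaction energy in electronic energy between the separate, relaxed molecules of the two sides at ωB97M-V/def2-TZVP//B3LYP-D3(BJ)/def2-SVP in the gas phase: the acetyl member, -51.8 kcal/mol, and the methoxycarbonyl member, -51.6 kcal/mol, about the same; the ethyl member, -50.0 kcal/mol, and the methyl member, -50.0 kcal/mol, about the same.

Next come the two new bonds, and by bond order is meant the Wiberg bond order in the IAO basis, at B3LYP-D3(BJ)/def2-SVP. How far have they come at the saddle point? The transition state is early in all four members. On average the two forming bonds stand at 24% of their change in bond order at the transition state of the methyl member, and on average the two forming bonds stand at 24% of their change in bond order at the transition state of the ethyl member. On average the two forming bonds stand at 23% of their change in bond order at the transition state of the methoxycarbonyl member, and on average the two forming bonds stand at 23% of their change in bond order at the transition state of the acetyl member.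

What do the distances look like between the atoms that will bond? The alkyl pair shows 2.23 Å for C6-C2 and 3.00 Å for S9-C3 at the transition state of the methyl member, then 2.23 Å for C6-C2 and 3.00 Å for S9-C3 at the transition state of the ethyl member. The carbonyl pair shows 2.24 Å for C6-C2 and 3.02 Å for S9-C3 at the transition state of the methoxycarbonyl member, then 2.24 Å for C6-C2 and 3.03 Å for S9-C3 at the transition state of the acetyl member.

Last, how evenly do the two bonds change? The alkyl pair carries a synchronicity of 0.76 at the transition state of the methyl member and a synchronicity of 0.76 at the transition state of the ethyl member. The carbonyl pair carries a synchronicity of 0.76 at the transition state of the methoxycarbonyl member and a synchronicity of 0.75 at the transition state of the acetyl member.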